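`C[N:5]([C:8](C(F)(F)F)=[O:3])[Si:1](C)(C)C>>C/[N:5]=[C:8](\C(F)(F)F)[O:3][Si:1](C)(C)C`

`C[N:5]([CH:8]=[O:3])[Si:1](C)(C)C>>C/[N:5]=[CH:8]/[O:3][Si:1](C)(C)C`

Read from left to right, both reactions drawn here are of one class: each is a 1,3-shift of a silyl group from nitrogen to oxygen.

The frame of the reactant is common to the two reactions: a nitrogen atom, N5, bears a methyl group, a trimethylsilyl group attached through Si1, and a carbonyl carbon, C8, which is double-bonded to O3. Each reactant is therefore an amide with silicon on its nitrogen. The drawn changes are also common to the two. Si1-O3 forms and Si1-N5 breaks in the same step, while N5-C8 rises to a double bond and C8-O3 drops to a single bond. The one group that differs stands on C8. In the trifluoromethyl member, C8 bears a trifluoromethyl group and the reactant is a trifluoroacetamide; in the hydrogen member, C8 bears a hydrogen atom and the reactant is a formamide. Two bonds of C8 change order, yet C8 neither gains nor loses a neighbour. The varied group therefore stands on the atom between N5 and O3, next to the two atoms that exchange the bond to silicon. Each product is a silyl imidate: N5 is an imine nitrogen bearing the methyl group, and O3 links C8 to Si1.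

Two barriers that lie 1.0 kcal/mol or less apart count as too close to call; no structure is optimised anew for the other kind of energy: geometries and harmonic frequencies are those of B3LYP-D3(BJ)/def2-SVP; the level and the medium stay the same throughout: B3LYP-D3(BJ)/def2-SVP, in the gas phase; both members' barriers are counted from the reactant at its lowest located minimum; the free energies are for 298.15 K, each molecule taken as an ideal gas at 1 atm.

The trifluoromethyl member's barrier stands at 20.8 kcal/mol and the hydrogen member's at 21.4 kcal/mol in electronic energy: the two lie 0.6 kcal/mol apart, too close to call.

In free energy the barrier is 19.6 kcal/mol for the trifluoromethyl member and 21.2 kcal/mol for the hydrogen member: the two lie 1.6 kcal/mol apart, and the trifluoromethyl member has the lower barrier.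

Between electronic energy and free energy the two barriers move by -1.2 kcal/mol (the trifluoromethyl member) and -0.2 kcal/mol (the hydrogen member); with its sign, as the hydrogen member's barrier less the trifluoromethyl member's, the gap reads +0.6 kcal/mol and then +1.6 kcal/mol: a move of 1.0 kcal/mol.

Among 236 counted pairs that 163 reactions of the class form, a single barrier moves by a median of 0.6 kcal/mol, the gap of a pair by a median of 0.5 kcal/mol, signs left aside; eight of ten gaps stay within 1.2 kcal/mol; of the 158 pairs whose gap is called in electronic energy, the order in free energy is the same in 127, the reverse in 2 and too close to call in 29; this pair is one of those counted.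

For a further pair of this class, what the gap is in electronic energy serves as the estimate in free energy, and eight of ten stay within 1.2 kcal/mol of that; a barrier by itself moves by 0.6 kcal/mol in the median, more than a gap (0.5 kcal/mol) but less than twice as far; none of these numbers says how accurate the harmonic treatment is.

With 1.0 kcal/mol, the move of this pair's gap lies within the allowance of 1.2 kcal/mol; too close to call in electronic energy, the pair's order is called in free energy: the trifluoromethyl member has the lower barrier.

How often such an estimate holds was counted on some computed cases of the class; for further cases it may hold less often.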